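Which bonds does the step `CO[C@@:5]12[CH:7]=[CH:6][C@@H:4]([CH2:1][CH2:9]1)[C:10](C#N)=[C:11]2C>>CO[c:5]1[cH:7][cH:6][cH:4][c:10](C#N)[c:11]1C.[CH2:1]=[CH2:9]` change, and between which labelled atoms?

As drawn, from left to right, this step is a retro-Diels-Alder loss of an alkene from a bicyclooctadiene to an arene.

In the reactant `CO[C@@:5]12[CH:7]=[CH:6][C@@H:4]([CH2:1][CH2:9]1)[C:10](C#N)=[C:11]2C`, C5 carries a methoxy group and C4 carries a hydrogen atom; these two atoms are the bridgeheads. C11, the neighbour of C5, carries a methyl group, and C10, the neighbour of C4, carries a cyano group. C1 and C9 are methylene carbons, with C9 bonded to C5 and C1 bonded to C4. Three two-carbon bridges link the bridgeheads: the double bond C7-C6, the double bond C10-C11 and the saturated C1-C9.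

The product side holds two molecules. One is the arene `COc1cccc(C#N)c1C`, a six-membered carbon ring with methoxy, methyl and cyano groups on three neighbouring ring atoms. The other is ethene, `C=C`.

C5-C9 and C4-C1 break, and no new bond joins atoms that are unbonded in the reactant. C1-C9 rises to a double bond. C5-C7, C5-C11, C6-C4 and C4-C10, drawn single in the reactant, are ring bonds of the arene, and C7-C6 and C10-C11, drawn double in the reactant, belong to that ring as well.

A reaction energy is the difference between the separate, relaxed molecules of the two sides; the comparison is of electronic energies in the gas phase; one set of geometries, optimised at B3LYP-D3(BJ)/def2-SVP, serves both levels.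

From M06-2X/def2-TZVP to ωB97M-V/def2-TZVP this step's reaction energy goes from -1.6 kcal/mol to 1.9 kcal/mol; that is a shift of +3.5 kcal/mol; the reaction energy's sign turns between the two levels.

Within the class, over 149 counted steps, the same change of level shifts the reaction energy by +3.3 kcal/mol in the median, by +2.9 kcal/mol to +3.8 kcal/mol in eight of ten; among those counted, this step lies inside that span.

Given a further step of the class, the class's rule gives its reaction energy at ωB97M-V/def2-TZVP as the one at M06-2X/def2-TZVP plus 3.3 kcal/mol, with a margin of 0.5 kcal/mol (how far the span above reaches from its median); that margin is on the change of level alone.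

Applied to this step, the rule turns -1.6 kcal/mol into 1.7 kcal/mol (plus 3.3 kcal/mol); the calculation at ωB97M-V/def2-TZVP has 1.9 kcal/mol, 0.2 kcal/mol away, inside the margin.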